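A: Take the amino member as drawn, `C=[C:3]([C:8](N)=O)[C:2](C)=[CH2:9]`. C8 is a carbonyl carbon, bonded to C3, to its oxygen and to the amino nitrogen. C3 also carries a methylene group by a double bond, and C2 carries a methyl group and the methylene C9.

B: And the product?

A: `C=[C:3]=[C:2](C)[CH2:9][C:8](N)=O`. C8-C3 breaks and C8-C9 forms. C3-C2 rises to a double bond and C2-C9 drops to a single bond. The reacting atoms C8, C3, C2 and C9 form a ring of four atoms at the transition state.

B: What is changed in the second reaction?

A: One group. The hydroxy member, `C=[C:3]([C:8](=O)O)[C:2](C)=[CH2:9]`, has a hydroxy group on C8 where the other has the amino group. The varied group sits directly on the atom that gives up one bond and takes on another.

B: What would one say from the structures alone?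

A: The forecaster pictured C8 as short of electrons at the saddle point. It reasoned that a neighbouring lone pair would stabilise the migrating carbon, and that nitrogen would give its lone pair more readily than oxygen. It also thought that the acid carbonyl would draw more on its conjugation in the reactant, and that it would give up more of it in the product. The forecaster expected the amino member to have the lower barrier, with a small gap.

B: Conventions before any energy, please.

A: For what follows, unless something else is named, an energy here is an electronic energy at B3LYP-D3/TZVP in the gas phase, and a barrier is counted from the reactant as the data set optimised it on its own. The energies are the RGD1 data set's own, at B3LYP-D3/TZVP; the set assigned each saddle point to its reaction with a trained classifier and reports no path followed from any of them at a DFT level; bond orders and charges are ours, at B3LYP-D3(BJ)/def2-SVP on the data set's geometries.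

B: Which barrier, then?

A: On the two barriers: the blind forecast that the amino member would have the lower barrier does not hold: the barrier in electronic energy at B3LYP-D3/TZVP in the gas phase (above the reactant as the data set optimised it on its own) for the amino member, 81.5 kcal/mol, is higher than that for the hydroxy member, 80.0 kcal/mol.

B: The size of the gap?

A: The blind forecast of 1.5 kcal/mol for the gap by which the amino member would lie below the other, both barriers taken in electronic energy at B3LYP-D3/TZVP in the gas phase (above the reactant as the data set optimised it on its own), came out 3.0 kcal/mol too large. From one member to the other, the barrier in electronic energy at B3LYP-D3/TZVP in the gas phase (above the reactant as the data set optimised it on its own) of the hydroxy member lies 1.5 kcal/mol below that of the amino member.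

B: Now the two saddle points. What do the words mean here?

A: In this text by bond order is meant the Wiberg bond order in the IAO basis, by charge the IAO charge, at B3LYP-D3(BJ)/def2-SVP on the data set's geometries.

B: The group stands on C8. How do its two bonds compare in each member?

A: With the amino group, at the transition state of the amino member, C8-C3 and C8-C9 are about equally far along. With the hydroxy group, at the transition state of the hydroxy member, C8-C9 is further along than C8-C3.

B: How evenly do the four bonds change?

A: Over all of them, the synchronicity at the transition state of the amino member, 0.96, is larger than that at the transition state of the hydroxy member, 0.74.

B: What charge sits on C8 itself?

A: There the charge on C8 at the transition state of the hydroxy member, 0.46 e, is more positive than that at the transition state of the amino member, 0.40 e.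

B: What of the other reacting atoms?

A: For the rest, the two members are about the same in the mean share of their change in bond order that the two forming and breaking bonds have made, the charge on C3 and the charge on C9, all at the transition state. As to position, the transition state is central in both members.

B: Where does the step finish in energy?

A: For the two products, the reaction energy in electronic energy at B3LYP-D3/TZVP in the gas phase (between the molecules of the two sides, each as the data set optimised it on its own) for the amino member, 10.2 kcal/mol, and that for the hydroxy member, 10.1 kcal/mol, are about the same.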